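`CC(C)(C)/[C:3](C)=[S+:7]/[O-:8].FC(F)(F)[C:1]#[CH:6]>>CC(C)(C)[C@@:3]1(C)[S:7][O:8][C:1](C(F)(F)F)=[CH:6]1`

`COc1ccc(/[C:3](C)=[S+:7]/[O-:8])cc1.FC(F)(F)[C:1]#[CH:6]>>COc1ccc([C@:3]2(C)[S:7][O:8][C:1](C(F)(F)F)=[CH:6]2)cc1`

Each of the two reactions drawn here, read from left to right, is a 1,3-dipolar cycloaddition of a sulfine (a thiocarbonyl oxide) to an alkyne.

What stays the same in the tert-butyl member and the 4-methoxyphenyl member is the alkyne and the three-atom unit that meets it. The alkyne carries a trifluoromethyl group on C1 and a hydrogen on C6. The sulfine unit is the chain C3, S7, O8: C3 is double-bonded to S7, which bears a formal positive charge, and S7 is singly bonded to O8, which bears a formal negative charge. C3 also carries a methyl group in each member. In both reactions two bonds form, C3-C6 and O8-C1, and no bond breaks as drawn. C3-S7 drops to a single bond, and the triple bond C6-C1 becomes a double bond. The one group that is changed sits on C3, an atom that gains a bond: in the tert-butyl member it is a quaternary carbon with three methyl groups, in the 4-methoxyphenyl member a benzene ring with a methoxy group opposite the point of attachment. Each product is a neutral five-membered ring of C3, C6, C1, O8 and S7. In it C3 is a saturated carbon bearing the methyl group and the changed group, C1 carries O8 and the trifluoromethyl group, and the formal charges of the sulfine are gone.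

The zero of both barriers is the separated molecules; the kind of energy and the medium stay the same throughout: electronic energy, in the gas phase; which barrier is the lower is said only for gaps over 1.0 kcal/mol; both levels use one set of geometries, optimised at B3LYP-D3(BJ)/def2-SVP.

For the tert-butyl member the barrier at M06-2X/def2-TZVP is 22.6 kcal/mol, for the 4-methoxyphenyl member it is 19.4 kcal/mol; the gap is 3.2 kcal/mol, and the lower barrier is the 4-methoxyphenyl member's.

At ωB97M-V/def2-TZVP, the tert-butyl member has a barrier of 21.9 kcal/mol and the 4-methoxyphenyl member one of 18.5 kcal/mol: the two lie 3.4 kcal/mol apart, and the 4-methoxyphenyl member has the lower barrier.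

The change from M06-2X/def2-TZVP to ωB97M-V/def2-TZVP moves the tert-butyl member's barrier by -0.7 kcal/mol and the 4-methoxyphenyl member's by -0.9 kcal/mol; the gap between the two, counted as the 4-methoxyphenyl member's barrier less the tert-butyl member's, changes from -3.2 kcal/mol to -3.4 kcal/mol, by 0.2 kcal/mol.

Taking the counted pairs of the class together, 566 pairs of 461 reactions, the same change of level moves a barrier by 0.6 kcal/mol in the median and a pair's gap by 0.2 kcal/mol, sizes without sign; eight of ten gaps move by 0.5 kcal/mol or less; counted over the 259 pairs whose gap is called at M06-2X/def2-TZVP: the same order at ωB97M-V/def2-TZVP in 251, the other order in none, too close to call in 8; this pair is one of those counted.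

As for a further pair of this class, take the gap at M06-2X/def2-TZVP as the estimate of the gap at ωB97M-V/def2-TZVP, usually to within 0.5 kcal/mol; against a gap's 0.2 kcal/mol, a barrier's own median move is 0.6 kcal/mol: twice as much or more; how true either level is lies outside these numbers.

This pair's gap moves by 0.2 kcal/mol, within the allowance of 0.5 kcal/mol; the 4-methoxyphenyl member has the lower barrier at M06-2X/def2-TZVP and at ωB97M-V/def2-TZVP alike: the order holds.

How often such an estimate holds was counted on some computed cases of the class; for further cases it may hold less often.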